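What does exchanging the 4-bromophenyl group for a trimethylsilyl group on the alkyne do to the barrier and the transition state of the ring-forming step with `C[C:9](=[O:1])[CH:7]=[C:4]=[O:3]`? As drawn, `C[C:9](=[O:1])[CH:7]=[C:4]=[O:3]` meets `[CH:2]#[C:5]c1ccc(Br)cc1` in one member and `[CH:2]#[C:5][Si](C)(C)C` in the other. O1 is the carbonyl oxygen of the acetyl group, and C4 is the central ketene carbon. Two bonds form: C4-C5 and O1-C2. The group that varies stands directly on C5, an atom that gains a bond, while C2 carries only hydrogen.

The forecaster reasoned that positive character would build up at C2 in this step. A silicon group on C5 should support that positive character from the beta position, and it should also raise the filled pi level of the alkyne. The forecaster judged that the aryl ring would help less because C5 would already be bonding to C4. The para bromine should also pull electron density out of the alkyne. The forecaster concluded that the trimethylsilyl member would have the lower barrier, and it guessed a size for the gap.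

Unless something else is named, an energy here is an electronic energy at ωB97M-V/def2-TZVP on geometries from B3LYP-D3(BJ)/def2-SVP in the gas phase, and a barrier is counted from the separated molecules. As to the direction, the blind forecast that the trimethylsilyl member would have the lower barrier holds: the barrier in electronic energy above the separated molecules at ωB97M-V/def2-TZVP//B3LYP-D3(BJ)/def2-SVP in the gas phase for the 4-bromophenyl member, 25.0 kcal/mol, is higher than that for the trimethylsilyl member, 20.0 kcal/mol. The blind forecast of 2.0 kcal/mol for the gap by which the trimethylsilyl member would lie below the other, both barriers taken in electronic energy above the separated molecules at ωB97M-V/def2-TZVP//B3LYP-D3(BJ)/def2-SVP in the gas phase, came out 3.0 kcal/mol too small. Put as a difference between the members, the barrier in electronic energy above the separated molecules at ωB97M-V/def2-TZVP//B3LYP-D3(BJ)/def2-SVP in the gas phase of the trimethylsilyl member lies 5.0 kcal/mol below that of the 4-bromophenyl member. With the method of the geometries, the barrier in electronic energy above the separated molecules at B3LYP-D3(BJ)/def2-SVP in the gas phase for the trimethylsilyl member, 11.6 kcal/mol, is lower than that for the 4-bromophenyl member, 16.9 kcal/mol.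

Now the transition states. The charges are IAO charges and the bond orders are of Wiberg's kind, in the IAO basis, at B3LYP-D3(BJ)/def2-SVP. The changed group stands on C5. The bond to look at then is C4-C5, the one that C5 gains. In the optimised structures, C4-C5 at the transition state of the trimethylsilyl member, 2.09 Å, is shorter than that bond at the transition state of the 4-bromophenyl member, 2.21 Å. The partner bond closes at C2, and there O1-C2 at the transition state of the trimethylsilyl member, 2.22 Å, is longer than that bond at the transition state of the 4-bromophenyl member, 2.06 Å. Each member has its own balance of the two bonds: C4-C5 and O1-C2 are about equally far along at the transition state of the 4-bromophenyl member, while at the transition state of the trimethylsilyl member, O1-C2 is less advanced than C4-C5. On the position along the path, the transition state is early in both members.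

Among the reacting atoms, the carbon that bears the group comes next: the charge on C5 at the transition state of the trimethylsilyl member, -0.37 e, is more negative than that at the transition state of the 4-bromophenyl member, -0.11 e. For two further atoms, the two members are about the same in the charge on C4 and the charge on C2, all at the transition state.

The step ends in `Cc1cc(=O)c(-c2ccc(Br)cc2)co1` and `Cc1cc(=O)c([Si](C)(C)C)co1`. For this end of the step, the reaction energy in electronic energy between the separate, relaxed molecules of the two sides at ωB97M-V/def2-TZVP//B3LYP-D3(BJ)/def2-SVP in the gas phase for the trimethylsilyl member, -52.7 kcal/mol, is higher than that for the 4-bromophenyl member, -55.6 kcal/mol.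

Does the C4-C5 distance at the transition state go along with the barrier in this pair?

In this pair the lower barrier in electronic energy above the separated molecules at ωB97M-V/def2-TZVP//B3LYP-D3(BJ)/def2-SVP in the gas phase goes with the shorter C4-C5 distance at the transition state.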